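In `c1c(OC)ccc([C:8](c2cc(cc3c2cccc3)C)=[CH2:7])c1.C[CH:5]C>>c12c(cccc1)c([C:8](c1ccc(cc1)OC)[CH2:7][CH:5](C)C)cc(C)c2`, C8 carries two aryl groups, a methoxy-substituted phenyl ring and a methyl-substituted naphthalene ring, and a double bond joins it to C7, which carries two hydrogens and nothing else. The methoxy group sits on the phenyl ring and the methyl group on the naphthalene ring, and neither stands on a reacting atom. C5, the radical carbon of the isopropyl radical, carries two methyl groups and one hydrogen. The drawing shows an attack of a carbon radical on the methylene carbon of a vinyl arene. One bond forms, C7-C5, and in the same step C7-C8 falls to a single bond. In the product as drawn, C5 is bonded to C7 and the radical centre is C8. So the new bond arises at the carbon that carries no ring, and the radical centre of the product is the carbon that carries both rings.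

How far apart are C7 and C5 at the saddle? The optimised structure has C7-C5 measuring 2.34 Å in the transition structure, against C7-C5 measuring 1.55 Å in the path's last minimum. And does C7-C8 in the transition state stand close to its length in the substrate, or close to its length in the product? The calculation gives C7-C8 measuring 1.33 Å at the path's reactant end, C7-C8 measuring 1.36 Å at the saddle and C7-C8 measuring 1.50 Å at the end of the path.

Two energetic questions remain: how high does the barrier lie, and what energy separates the two sides of the step? On the energy side, gas-phase electronic energy is meant, counted from the two partners' complex. A neural network potential named OrbMol v2 supplied both energies and geometries. The addition meets a 5.4 kcal/mol barrier. The step as drawn has a reaction energy that comes to -31.2 kcal/mol between the path's two minima. The start is one located arrangement of the partners, in one conformer, which need not be the lowest. The potential approximates ωB97M-V with def2-TZVPD.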